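`O=C[C:6]([CH:3]=[CH2:9])=[CH2:8].C1CC1[CH:2]=[S:4]`

Our two dienes differ in one group, the one on C6: a formyl group in `C=CC(=C)C=O` and a cyano group in `C=CC(=C)C#N`. Each meets the same partner, `S=CC1CC1`, and we write the formyl case out with its labels: `O=C[C:6]([CH:3]=[CH2:9])=[CH2:8].C1CC1[CH:2]=[S:4]>>O=C[C:6]1=[CH:3][CH2:9][S:4][C@@H:2](C2CC2)[CH2:8]1`. The cyano case carries the same labels.

Let us walk round the board. Two bonds form, C8-C2 and C9-S4, and a ring of six atoms closes. C2-S4 drops to a single bond. C3-C9 and C8-C6 each drop to a single bond as well, and C6-C3 rises to a double bond.

Where does the varied group stand in all this? C6 gains no new bond and loses none. It is bonded directly to C8, one end of the new carbon-carbon bond. C9, the carbon that takes up sulfur, is reached from C6 only through C3. The group therefore sits next to one bond-forming atom and further off from the other.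

That leaves us with some open questions. How high is each barrier? How far has C8-C2, the bond beside C6, come at each saddle point? And how far has C9-S4 come at the other end of the diene?

We begin with the energies, and we fix the convention: unless something else is named, an energy here is an electronic energy at ωB97M-V/def2-TZVP on geometries from B3LYP-D3(BJ)/def2-SVP in the gas phase and a barrier is counted from the separated molecules. The members are compared by their exo transition states, and the endo ones are left out. In the calculation, going from the cyano member to the formyl member lowers the barrier in electronic energy above the separated molecules at ωB97M-V/def2-TZVP//B3LYP-D3(BJ)/def2-SVP in the gas phase by 1.9 kcal/mol, from 12.4 kcal/mol to 10.5 kcal/mol.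

Now we look at the two saddle points, and for this we note that bond orders are Wiberg bond orders in the IAO basis, at B3LYP-D3(BJ)/def2-SVP. Which of the two new bonds has come further with the formyl group on C6? C9-S4 and C8-C2 are about equally far along at the transition state of the formyl member. And with the cyano group on C6? At the transition state of the cyano member, C9-S4 and C8-C2 are about equally far along.

Next we set the members against each other, bond by bond: the two members are about the same in the mean share of their change in bond order that the two forming bonds have made, the share of its change in bond order that C8-C2 has made, the share of its change in bond order that C9-S4 has made and the synchronicity, all at the transition state. Where on the path does the saddle point stand? The transition state is early in both members.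

Where does each reaction end, once the new ring is closed? In the calculation, the reaction energy in electronic energy between the separate, relaxed molecules of the two sides at ωB97M-V/def2-TZVP//B3LYP-D3(BJ)/def2-SVP in the gas phase for the formyl member, -44.9 kcal/mol, is lower than that for the cyano member, -42.5 kcal/mol.

One more pair of barriers remains on the board, taken straight from the geometry optimisations: the barrier in electronic energy above the separated molecules at B3LYP-D3(BJ)/def2-SVP in the gas phase for the formyl member, 4.7 kcal/mol, is lower than that for the cyano member, 6.2 kcal/mol.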